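In `FC(F)[C:3]#[N+:9][CH-:6]/[CH:8]=[CH:4]\[CH3:2]`, C3 bears a difluoromethyl group and is joined by a triple bond to N9, which carries the formal positive charge. N9 is bonded to C6, which carries the formal negative charge and one hydrogen. From C6 the chain runs on to C8, and C8 is joined by a double bond to C4. At the far end, C4 bears C2, a methyl carbon, and H2 is one of the three hydrogens on C2. The two fluorine atoms stand on the carbon next to C3.

Which atom gives up a hydrogen here, and which atom takes it? The change as drawn is `FC(F)[C:3]#[N+:9][CH-:6]/[CH:8]=[CH:4]\[CH3:2]>>FC(F)/[CH:3]=[N:9]/[CH:6]=[CH:8]\[CH:4]=[CH2:2]`. H2-C2 breaks and H2-C3 forms, and the hydrogen crosses from one end of the chain to the other.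

What happens to the atoms in between? C2-C4 rises to a double bond, C4-C8 drops to a single bond and C8-C6 rises to a double bond. In the product C3 holds the former H2 and the difluoromethyl group beside a double bond to nitrogen, and no atom carries a formal charge. As drawn, from left to right, this step is a [1,6] shift of hydrogen from a methyl group, cis to the dipole on the far carbon of the vinyl group, to the nitrile carbon of a C-vinyl nitrile ylide, giving a 2-azatriene.

How much does the barrier of this step differ from one level of theory to the next? The saddle point and the minima on both sides were optimised at B3LYP-D3(BJ)/def2-SVP, and every other level here is a single point on those three structures. Unless something else is named, barriers are counted from the reactant at its lowest located minimum and given in electronic energy, in the gas phase, at B3LYP-D3(BJ)/def2-SVP.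

There are four other levels, taken in an order that their names suggest. The first changes the basis set and keeps the functional. With B3LYP-D3(BJ)/def2-SVP as the reference, B3LYP-D3(BJ)/def2-TZVP//B3LYP-D3(BJ)/def2-SVP gives a barrier, counted from the reactant at its lowest located minimum, that is 2.2 kcal/mol higher, in electronic energy in the gas phase. The second keeps the basis set and changes the functional. With B3LYP-D3(BJ)/def2-SVP as the reference, PBE0-D3(BJ)/def2-SVP//B3LYP-D3(BJ)/def2-SVP gives a barrier, counted from the reactant at its lowest located minimum, that is 1.3 kcal/mol lower, in electronic energy in the gas phase. The remaining two change both the functional and the basis set. With B3LYP-D3(BJ)/def2-SVP as the reference, ωB97M-V/def2-TZVP//B3LYP-D3(BJ)/def2-SVP gives a barrier, counted from the reactant at its lowest located minimum, that is 3.7 kcal/mol higher, in electronic energy in the gas phase. The last of the four has another functional and another basis set again. With B3LYP-D3(BJ)/def2-SVP as the reference, ωB97X-D/6-311+G(d,p)//B3LYP-D3(BJ)/def2-SVP gives a barrier, counted from the reactant at its lowest located minimum, that is 2.4 kcal/mol higher, in electronic energy in the gas phase.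

How high, then, is the saddle point itself at each of these levels? The barrier in electronic energy above the reactant at its lowest located minimum in the gas phase, always with the saddle point and the minima on both sides as optimised at B3LYP-D3(BJ)/def2-SVP, comes to 12.4 kcal/mol at B3LYP-D3(BJ)/def2-SVP, 14.6 kcal/mol at B3LYP-D3(BJ)/def2-TZVP, 11.1 kcal/mol at PBE0-D3(BJ)/def2-SVP, 16.1 kcal/mol at ωB97M-V/def2-TZVP and 14.8 kcal/mol at ωB97X-D/6-311+G(d,p).

How much energy separates the reactant from the product, the two minima on either side of that saddle point? For the reference level the calculation has a reaction energy that comes to -25.2 kcal/mol between the reactant and the product, each at its lowest located minimum, in electronic energy at B3LYP-D3(BJ)/def2-SVP in the gas phase. Next stands a reaction energy that comes to -26.0 kcal/mol between the reactant and the product, each at its lowest located minimum, in electronic energy at B3LYP-D3(BJ)/def2-TZVP//B3LYP-D3(BJ)/def2-SVP in the gas phase. Then comes a reaction energy that comes to -24.8 kcal/mol between the reactant and the product, each at its lowest located minimum, in electronic energy at PBE0-D3(BJ)/def2-SVP//B3LYP-D3(BJ)/def2-SVP in the gas phase. After it stands a reaction energy that comes to -28.7 kcal/mol between the reactant and the product, each at its lowest located minimum, in electronic energy at ωB97M-V/def2-TZVP//B3LYP-D3(BJ)/def2-SVP in the gas phase. The list closes with a reaction energy that comes to -27.7 kcal/mol between the reactant and the product, each at its lowest located minimum, in electronic energy at ωB97X-D/6-311+G(d,p)//B3LYP-D3(BJ)/def2-SVP in the gas phase.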